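Start at the reactant end of the path, before any bond has started to change. The step as drawn is `C[C:7](/[CH:5]=[N:9]/Cc1ccccc1)=[N+:6]=[N-:1]>>C[c:7]1[cH:5][n:9](Cc2ccccc2)[n:1][n:6]1`. The step drawn here, read from left to right, is a ring closure of an alpha-diazoimine to a 1,2,3-triazole.

The open-chain reactant can be read atom by atom. A methyl group sits on C7, and C7 is the carbon of the diazo unit: it carries a double bond to N6, and N6 carries a double bond to the end nitrogen, N1. As drawn, N6 has a formal plus charge and N1 a formal minus charge. C7 is also joined by a single bond to C5. C5 carries one hydrogen and a double bond to N9, the imine nitrogen. N9 bears a benzyl group, a methylene linked to a phenyl ring. From C7 one arm runs through C5 to N9, and the other runs through N6 to N1, so the two free ends of the chain are N9 and N1.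

The product, `C[c:7]1[cH:5][n:9](Cc2ccccc2)[n:1][n:6]1`, holds the same atoms, closed up. It has a five-membered ring with three nitrogens in a row and two carbons, and it has no formal charges as drawn. Going round it, the atoms are C7, C5, N9, N1, N6, and back to C7.

The one new bond is N9-N1, between the imine nitrogen and the end nitrogen of the diazo unit, and this bond closes the ring. No bond breaks in this step, and every atom of the reactant is still there in the product. With the double bonds of the ring written out, N9-C5 and C7-N6 each drop to a single bond and C5-C7 rises to a double bond.

The groups stay where they were. The carbon side of the ring has C7 with its methyl group next to C5 with its hydrogen. On the nitrogen side, N9 keeps the benzyl group and is now a ring nitrogen. N1 and N6 carry no group on either side of the arrow. The new bond joins the nitrogen that bears the benzyl group to the bare end nitrogen.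

How far a bond has come means the share that it has made of its change in Wiberg bond order between the path's two ends; energies are electronic, at B3LYP-D3(BJ)/def2-SVP, in the gas phase, counted from the minimum at the reactant end of the path. 6.9 kcal/mol is the barrier, -26.1 kcal/mol the reaction energy. The saddle point has N9-N1 at 2.29 Å (bond order 0.31). 20%: so far the forming bond has come at the saddle point; over 54 steps of the class, computed alike, the median is 20%, and the middle eight tenths run from 16% to 23%: this step lies inside that span. Halved at the median of their reaction energies, -22.4 kcal/mol, these steps show a median of 19% at the saddle points of the more downhill half and of 21% in the other half: in this class the bonds have come less far at the saddle points of the more downhill steps; this step is of the more downhill half. Three classes computed alike, in the order of their median reaction energies, each with that median and with the median of how far the bonds have come at its saddle points: a 1,3-dipolar cycloaddition of a nitrile sulfide to an alkyne, 205 steps: -75.4 kcal/mol, 18%; this step's class, 54 steps: -22.4 kcal/mol, 20%; a retro-hetero-Diels-Alder loss of carbon dioxide from a 3,6-dihydro-2-pyranone to a diene, 409 steps: -0.4 kcal/mol, 53%.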